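The case begins with the connectivity of `CC12OC=[CH:7][CH:2]1[O:8]2`. C2 carries H2 and belongs to a three-membered ring together with O8 and the carbon that bears the methyl group. C2 is also joined to C7, an alkene carbon with a hydrogen of its own; the other alkene carbon is bound to the second oxygen, which leads back to the methyl-bearing carbon. The drawn reactant is thus bicyclic, a five-membered ring sharing one edge with the three-membered one.

In the product `CC1(OC=[CH2:7])[O+:8]=[C-:2]1` the three-membered ring remains and the five-membered ring is gone. C2-C7 breaks, and C2-H2 breaks as well, while C7-H2 forms. C7 ends as the terminal methylene carbon of a vinyl ether group attached through oxygen to the methyl-bearing carbon. C2 is left with two neighbours and a formal negative charge, next to a formal positive charge on O8, and C2-O8 rises to a double bond. At the saddle point the reacting atoms C2, H2 and C7 form a ring of three atoms.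

The saddle point and the minima on both sides of it were optimised at B3LYP-D3(BJ)/def2-SVP; the other levels enter as single points on those structures. Two questions are open. How high is the barrier for a step that takes both a carbon and a hydrogen away from C2? And by how much does the number move when the level is changed?

A convention comes before any energy: what follows is electronic energy at B3LYP-D3(BJ)/def2-SVP in the gas phase wherever nothing else is named, with each barrier counted from the minimum at the reactant end of the path. For this hydrogen shift with ring opening, the barrier in electronic energy above the minimum at the reactant end of the path in the gas phase, always with the saddle point and the minima on both sides as optimised at B3LYP-D3(BJ)/def2-SVP, comes to 87.6 kcal/mol at B3LYP-D3(BJ)/def2-SVP, 87.9 kcal/mol at B3LYP/def2-SVP and 92.4 kcal/mol at M06-2X/def2-TZVP.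

The reaction energies are taken in the same order of levels. The geometry's own level yields a 58.5 kcal/mol reaction energy in electronic energy between the minima at the two ends of the path at B3LYP-D3(BJ)/def2-SVP in the gas phase. The single points return a 58.4 kcal/mol reaction energy in electronic energy between the minima at the two ends of the path at B3LYP/def2-SVP//B3LYP-D3(BJ)/def2-SVP in the gas phase and then a 58.5 kcal/mol reaction energy in electronic energy between the minima at the two ends of the path at M06-2X/def2-TZVP//B3LYP-D3(BJ)/def2-SVP in the gas phase.

The shifts of the barrier remain. As to the dispersion term, at B3LYP-D3(BJ)/def2-SVP, in electronic energy, the D3(BJ) dispersion term moves the barrier, counted from the minimum at the reactant end of the path, by 0.3 kcal/mol, which counts as about the same. For the remaining level, set against B3LYP-D3(BJ)/def2-SVP, M06-2X/def2-TZVP//B3LYP-D3(BJ)/def2-SVP raises the barrier, counted from the minimum at the reactant end of the path, by 4.8 kcal/mol, both in electronic energy in the gas phase.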